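I start with what is drawn. `C[C:5]1([OH:3])C[CH2:7]1` is a three-membered carbon ring. C5 is a ring carbon that carries a methyl group and the hydroxyl group, O3 with H3 on it. C7 is a ring methylene joined directly to C5. The partner, `[NH:6]=[CH2:4]`, has a methylene carbon C4 double-bonded to N6, and N6 bears one hydrogen.

Now the product, `C[C:5](C[CH2:7][CH2:4][NH2:6])=[O:3]`. The small ring is gone and I see an open chain with a ketone at one end and an amino group at the other. I list what must happen. C4-C7 forms. N6-H3 forms. C7-C5 breaks. O3-H3 breaks. C5-O3 rises to a double bond. C4-N6 drops to a single bond. I walk round the reacting atoms: H3, O3, C5, C7, C4, N6, and back to H3. At the saddle point they make a ring of six atoms. All of this is one step.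

I need a convention for the energies: barriers are counted from the separated molecules; unless something else is named they are given in electronic energy, in the gas phase, at B3LYP-D3(BJ)/def2-SVP. The saddle point and the minima on both sides were optimised there, and the other levels are single points on those geometries.

How high is the barrier, and how far does the number differ from level to level? I commit to the shifts before the barriers. I keep the basis set, and in electronic energy in the gas phase, the change from B3LYP-D3(BJ)/def2-SVP to B3LYP/def2-SVP//B3LYP-D3(BJ)/def2-SVP raises the barrier, counted from the separated molecules, by 5.2 kcal/mol. Then I go to the remaining level, and in electronic energy in the gas phase, the change from B3LYP-D3(BJ)/def2-SVP to M06-2X/def2-TZVP//B3LYP-D3(BJ)/def2-SVP raises the barrier, counted from the separated molecules, by 10.4 kcal/mol.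

Now the barriers themselves, in the same order of levels: on the geometries optimised at B3LYP-D3(BJ)/def2-SVP, the saddle point's and those of the minima on both sides, the barrier in electronic energy above the separated molecules in the gas phase comes to 22.2 kcal/mol at B3LYP-D3(BJ)/def2-SVP, 27.4 kcal/mol at B3LYP/def2-SVP and 32.6 kcal/mol at M06-2X/def2-TZVP.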